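The methyl member: `[CH:6]#[N+:4][NH-:5].C/[CH:1]=[CH:8]/C>>C[C@@H:1]1[CH:6]=[N:4][NH:5][C@H:8]1C`. The ethoxycarbonyl member: `[CH:6]#[N+:4][NH-:5].CCOC(=O)/[CH:8]=[CH:1]/C>>CCOC(=O)[C@@H:8]1[NH:5][N:4]=[CH:6][C@H:1]1C`. One class holds both reactions shown: taken from left to right as drawn, either one is a 1,3-dipolar cycloaddition of a nitrile imine to an alkene.

Shared by the methyl member and the ethoxycarbonyl member: the left-hand side has the nitrile imine `[CH:6]#[N+:4][NH-:5]`, with C6 triple-bonded to N4, a positive formal charge on N4 and a negative one on N5, which bears a hydrogen. Beside it stands an alkene with its double bond between C1 and C8, and C1 bears a methyl group. In the methyl member that alkene is `C/[CH:1]=[CH:8]/C`; in the ethoxycarbonyl member it is `CCOC(=O)/[CH:8]=[CH:1]/C`. The right-hand side is a single molecule, `C[C@@H:1]1[CH:6]=[N:4][NH:5][C@H:8]1C` for the methyl member and `CCOC(=O)[C@@H:8]1[NH:5][N:4]=[CH:6][C@H:1]1C` for the ethoxycarbonyl member, built on a five-membered ring of C1, C6, N4, N5 and C8. Two bonds are new there, for both members: C6-C1 and N5-C8. C1-C8 drops to a single bond, C6-N4 is drawn double where the left-hand side has it triple, and the formal charges on N4 and N5 are gone. The one group changed is the one on C8: methyl in the methyl member, ethoxycarbonyl in the ethoxycarbonyl member. On both sides of each reaction it sits directly on C8, an atom whose bonds change.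

Neither the level nor the medium changes: each number is a reaction energy at B3LYP-D3(BJ)/def2-SVP in the gas phase; one definition serves both members: right-hand side less left-hand side, taken between the separate, relaxed molecules of the two sides; the four numbers rest on the structures optimised at B3LYP-D3(BJ)/def2-SVP, on which the harmonic frequencies are computed at the same level; two reaction energies within 1.0 kcal/mol of each other are too close to call; otherwise the more negative one is named as the lower; in the free energies the temperature is 298.15 K and each molecule is an ideal gas at 1 atm; two molecules end as one in both reactions: translation and rotation are given up for vibration, a loss of entropy that the free energy counts and the electronic energy does not. In electronic energy the methyl member shows a reaction energy of -62.3 kcal/mol, the ethoxycarbonyl member one of -59.5 kcal/mol; the two differ by 2.8 kcal/mol, with the methyl member the lower. In free energy the reaction energy of the methyl member is -43.8 kcal/mol and that of the ethoxycarbonyl member -40.8 kcal/mol; the methyl member's reaction energy is the lower of the two, by 3.0 kcal/mol. On paper, the ethoxycarbonyl member's reaction forwards and the methyl member's backwards add up to an exchange, whose energy is the ethoxycarbonyl member's reaction energy less the methyl member's. The shifts from electronic energy to free energy are +18.5 kcal/mol (the methyl member) and +18.7 kcal/mol (the ethoxycarbonyl member); with its sign, the difference is +2.8 kcal/mol before and +3.0 kcal/mol after the change, 0.2 kcal/mol apart. For this class the count runs over 149 pairs, which draw on 178 reactions: the median sizes are 19.2 kcal/mol for the shift of a reaction energy and 0.4 kcal/mol for the change of a difference; in eight pairs out of ten the change stays at 0.8 kcal/mol or less; 101 pairs can be ranked in electronic energy, and in free energy the ranking is unchanged in 93, reversed in none and lost, as too close, in 8; this pair was itself counted. On a further pair from this class, estimate the difference in free energy by the one in electronic energy; eight times out of ten the two lie within 0.8 kcal/mol; the lower member stays the lower in 93 of 101 pairs that can be ranked; one reaction energy alone shifts by 19.2 kcal/mol in the median, at least double the 0.4 kcal/mol of a difference; the counts compare one setting with the other and give no verdict on the harmonic treatment. This pair's own difference changes by 0.2 kcal/mol between the two settings, within the rule's 0.8 kcal/mol; in electronic energy as in free energy, the lower reaction energy belongs to the methyl member.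

How often such an estimate holds was counted on some computed cases of the class; for further cases it may hold less often.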